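`N#Cc1ccc(-[c:3]2[n:6][n:2](C3CC3)[c:8](=O)[o:1]2)cc1`

Take the five-membered ring and walk round it with me. C3 carries a phenyl ring with a cyano group at its para position. N6 carries no group and stands between C3 and N2. N2 carries a cyclopropyl group. C8 carries an exocyclic carbonyl oxygen, and O1 closes the ring back to C3. Now the step itself, as drawn: `N#Cc1ccc(-[c:3]2[n:6][n:2](C3CC3)[c:8](=O)[o:1]2)cc1>>N#Cc1ccc([C:3]#[N+:6][N-:2]C2CC2)cc1.O=[C:8]=[O:1]`. The step drawn here, read from left to right, is a loss of carbon dioxide from a 1,3,4-oxadiazol-2(3H)-one to a nitrile imine. So what must you break? Two bonds, C3-O1 and N2-C8, and no new bond forms. C8 and O1 leave with the carbonyl oxygen as carbon dioxide. On the other fragment C3-N6 is drawn as a triple bond, with a plus on N6 and a minus on N2.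

What would you say from these drawings alone? The forecaster reasoned that the nitrile imine would be a high-energy dipole, and it judged that this cost would set the barrier. The forecaster argued that stretching C3-O1 would leave C3 supported by N6 and the aryl ring. It reasoned that N2-C8 would be the stronger link, an amide-type bond whose cleavage would leave unsupported negative charge on N2. The forecaster concluded that C3-O1 should lengthen first, with N2-C8 following. The forecaster assumed that a product of such high energy would draw the transition state toward its own side, so the transition state should be late. The forecaster pictured N2-C8 completing its cleavage in a distinct phase beyond the single saddle, and it expected two stages.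

Now walk the path. Unless something else is named, barriers are counted from the minimum at the reactant end of the path and given in electronic energy, in the gas phase, at B3LYP-D3(BJ)/def2-SVP. By bond order is meant the Wiberg bond order in the IAO basis, by charge the IAO charge. Keep your eye on C3-O1 and N2-C8: at 3% of the stretch of the path in which the bonds change, the electronic energy at B3LYP-D3(BJ)/def2-SVP in the gas phase is 15.5 kcal/mol above the minimum at the reactant end of the path, with C3-O1 at 1.53 Å (bond order 0.94), N2-C8 at 1.39 Å (1.09).

Which of the two bonds moves sooner? The blind forecast that C3-O1 would change before N2-C8 along the path holds: along the path C3-O1 changes before N2-C8. On the scale of the path, C3-O1 is half changed at 29% of the stretch of the path in which the bonds change, and N2-C8 is half changed at 54% of that stretch.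

Where does the saddle stand? The transition state lies at 55% of that stretch. Its character comes next: the blind forecast that the transition state would be late holds: at the transition state the two breaking bonds stand, on average, at 69% of their change in bond order; under 40% counts as early and over 60% as late, so it is late; the per cent of the stretch measures something else, the place on the way.

How high is the saddle? The climb comes out as a 63.1 kcal/mol barrier in electronic energy above the minimum at the reactant end of the path at ωB97M-V/def2-TZVP//B3LYP-D3(BJ)/def2-SVP in the gas phase. Beside it stands a 55.9 kcal/mol barrier in electronic energy above the minimum at the reactant end of the path at B3LYP-D3(BJ)/def2-SVP in the gas phase. The blind forecast of 40.0 kcal/mol for the barrier in electronic energy above the minimum at the reactant end of the path at B3LYP-D3(BJ)/def2-SVP in the gas phase was 15.9 kcal/mol too low.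

And the shape of the path? The blind forecast that the path would run in two stages does not hold: the path runs in one stage.

Look once more at C3-O1 and N2-C8: at 98% of the stretch of the path in which the bonds change, the electronic energy at B3LYP-D3(BJ)/def2-SVP in the gas phase is 48.4 kcal/mol above the minimum at the reactant end of the path, with C3-O1 at 2.90 Å (bond order 0.01), N2-C8 at 2.22 Å (0.13). From the point at 98% of that stretch the energy has 7.3 kcal/mol yet to fall to the minimum at the product end of the path. The calculation gives a reaction energy that comes to 41.1 kcal/mol in electronic energy between the minima at the two ends of the path at B3LYP-D3(BJ)/def2-SVP in the gas phase.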